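In `CCOC(=O)[N-:4]/[N+:3](C)=[N:7]/C.Cl[C:2]#[CH:6]>>CCOC(=O)[N:4]1[N:3](C)[N:7](C)[C:2](Cl)=[CH:6]1` the bonds to make are N7-C2 and N4-C6. As drawn, from left to right, this step is a 1,3-dipolar cycloaddition of an azimine to an alkyne. Two molecules stand on the left. One is an open chain of three nitrogens, N4, N3 and N7. N4 carries an ethoxycarbonyl group and a formal negative charge. N3, in the middle of the chain, carries a methyl group and a formal positive charge. N7 carries a methyl group of its own and is joined to N3 by a double bond. The other molecule is chloroacetylene, in which C2 bears the chlorine, C6 bears a hydrogen, and a triple bond joins the two carbons. One neutral molecule stands on the right, a ring of five atoms made up of N4, N3, N7, C2 and C6. The new bond N7-C2 joins the nitrogen with the methyl group to the carbon with the chlorine. The new bond N4-C6 joins the nitrogen with the ethoxycarbonyl group to the carbon with the hydrogen. N7-N3 drops to a single bond. C2-C6 becomes a double bond, the only one in the ring. Both formal charges are gone on the product side. A reaction energy is the difference between the separate, relaxed molecules of the two sides; the energies are electronic, in the gas phase; one set of geometries, optimised at B3LYP-D3(BJ)/def2-SVP, serves both levels. The reaction energy of this step is -69.6 kcal/mol at B3LYP-D3(BJ)/def2-SVP, -60.7 kcal/mol at B3LYP-D3(BJ)/def2-TZVP: the reaction energy shifts by +8.9 kcal/mol. In this class, with 413 steps counted, the same change of level shifts the reaction energy by +9.5 kcal/mol in the median, by +7.8 kcal/mol to +11.4 kcal/mol in eight of ten; among those counted, this step lies inside that span. As to a further step of the class, the estimate of the reaction energy at B3LYP-D3(BJ)/def2-TZVP is the value at B3LYP-D3(BJ)/def2-SVP plus 9.5 kcal/mol, give or take 1.9 kcal/mol, that span's farthest reach from its median; the margin is on the shift between the two levels alone, not on how accurate either level is. For this step the rule yields -69.6 kcal/mol plus 9.5 kcal/mol, that is -60.1 kcal/mol, where B3LYP-D3(BJ)/def2-TZVP gives -60.7 kcal/mol, 0.6 kcal/mol away, inside the margin.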